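The trifluoromethyl member starts from `[O-:9][N+:3]#[C:4]C(F)(F)F`, the hydrogen member from `[CH:4]#[N+:3][O-:9]`, and both meet the same partner, `[CH2:5]=[C:6](C)C`. The carbon end of the dipole is C4. It is joined to N3 by a triple bond as drawn, and N3 carries O9, with a formal positive charge on N3 and a formal negative charge on O9. In the alkene, C6 bears two methyl groups and C5 is a methylene end. The one change is the group on C4: a hydrogen in one member, a trifluoromethyl group in the other. That group stands directly on an atom that gains a bond. C4-C6 forms, O9-C5 forms, C4-N3 drops to a double bond, and C6-C5 drops to a single bond. The drawn products, `CC1(C)CON=C1C(F)(F)F` and `CC1(C)C=NOC1`, each hold a ring of five atoms.

What should a trifluoromethyl group on C4 do to the barrier? From the structures one would expect it to pull the empty orbitals of the dipole down in energy. The forecaster reasoned that the alkene would donate into those orbitals and that this should favour the trifluoromethyl member. It expected a penalty as well, since the trifluoromethyl group would sit close to the two methyl groups on C6. The forecaster concluded that the electronic effect should outweigh that penalty and that the trifluoromethyl member would have the lower barrier. It guessed a size for the gap as well.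

Now the barriers. The level is ωB97M-V/def2-TZVP//B3LYP-D3(BJ)/def2-SVP in the gas phase and the energies are given in electronic energy, unless something else is named; a barrier is counted from the separated molecules. The blind forecast that the trifluoromethyl member would have the lower barrier holds: the barrier in electronic energy above the separated molecules at ωB97M-V/def2-TZVP//B3LYP-D3(BJ)/def2-SVP in the gas phase for the trifluoromethyl member, 14.9 kcal/mol, is lower than that for the hydrogen member, 18.6 kcal/mol.

The gap between the two members comes next: the barrier in electronic energy above the separated molecules at ωB97M-V/def2-TZVP//B3LYP-D3(BJ)/def2-SVP in the gas phase of the trifluoromethyl member lies 3.7 kcal/mol below that of the hydrogen member. The blind forecast of 1.5 kcal/mol for the gap by which the trifluoromethyl member would lie below the other, both barriers taken in electronic energy above the separated molecules at ωB97M-V/def2-TZVP//B3LYP-D3(BJ)/def2-SVP in the gas phase, came out 2.2 kcal/mol too small.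

The group stands on C4. The bond to ask about next is C4-C6, then O9-C5 at the other end of the dipole. How far has each come at the transition state, and how evenly do they change? The bond orders are of Wiberg's kind, in the IAO basis, at B3LYP-D3(BJ)/def2-SVP. The two members are about the same in the mean share of their change in bond order that the two forming bonds have made, the share of its change in bond order that C4-C6 has made, the share of its change in bond order that O9-C5 has made and the synchronicity, all at the transition state. The transition state is early in both members.

Where does the step end? Both members arrive at the closed ring of the drawn product. The reaction energy in electronic energy between the separate, relaxed molecules of the two sides at ωB97M-V/def2-TZVP//B3LYP-D3(BJ)/def2-SVP in the gas phase for the trifluoromethyl member, -54.4 kcal/mol, is lower than that for the hydrogen member, -46.2 kcal/mol.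

The barriers also have a second pair of values: the barrier in electronic energy above the separated molecules at B3LYP-D3(BJ)/def2-SVP in the gas phase for the trifluoromethyl member, 9.5 kcal/mol, is lower than that for the hydrogen member, 14.1 kcal/mol.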